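`CC(C)/[CH:7]=[S+:9]/[O-:2].Fc1cc(F)cc([C:3]#[CH:1])c1`

In one reactant, an isopropyl group and a hydrogen stand on C7, and C7 is doubly bonded to S9, which bears a formal positive charge and a singly bonded O2 with a formal negative charge. The other reactant is a terminal alkyne: C1 at its open end carries a hydrogen, and C3 carries a phenyl ring with fluorine at both meta positions. The reaction as drawn is `CC(C)/[CH:7]=[S+:9]/[O-:2].Fc1cc(F)cc([C:3]#[CH:1])c1>>CC(C)[C@H:7]1[S:9][O:2][CH:1]=[C:3]1c1cc(F)cc(F)c1`. The chain of C7, S9 and O2 reappears in the product `CC(C)[C@H:7]1[S:9][O:2][CH:1]=[C:3]1c1cc(F)cc(F)c1`, its three atoms still linked in that sequence. The two alkyne carbons bridge the ends of this chain. C7, the carbon end, is joined to C3, the carbon bearing the aryl ring, and O2, the oxygen end, is joined to C1, the carbon bearing the hydrogen. Two bonds form, C7-C3 and O2-C1, and the product as drawn has a five-membered ring of C7, S9, O2, C1 and C3. C7-S9 drops to a single bond. C3-C1 drops to a double bond, which remains inside the ring. S9-O2 is drawn as a single bond on both sides of the arrow. The formal charges on S9 and O2 are absent from the product, where S9 carries two single bonds and O2 links S9 to C1. Every atom of both reactants is retained, and no bond is drawn as broken. C7 is a stereocentre in the product, with a hydrogen, the isopropyl group, S9 and C3 around it. The isopropyl group and the aryl ring stand on neighbouring ring atoms, C7 and C3, and the hydrogen of the alkyne stays on C1, now next to O2. At the saddle point the reacting atoms form a ring of five atoms. How high is the barrier to closing this ring?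

Energies are electronic, at B3LYP-D3(BJ)/def2-SVP; the barrier is counted from the complex of the two partners; each number in a solvent rests on single points at the gas-phase geometries and is set against the gas phase; 0.5 kcal/mol or less counts as about the same. The calculation gives the step a barrier of 17.3 kcal/mol in the gas phase. For acetonitrile, the conductor-like model raises the barrier by 1.8 kcal/mol; SMD raises it by 1.4 kcal/mol. For toluene, the conductor-like model raises the barrier by 1.0 kcal/mol; SMD raises it by 0.5 kcal/mol: the second counts as about the same as in the gas phase. In the conductor-like model the barrier comes out 0.8 kcal/mol higher in acetonitrile than in toluene. By charge is meant the IAO charge. The labelled atoms are C7, S9 and O2 of the one reactant and C3 and C1 of the alkyne, the ring atoms of the product as drawn: at them C7-C3 and O2-C1 form, C7-S9 drops to a single bond and C3-C1 drops to a double bond. Signs aside, the labelled atoms bear 0.49 e less charge at the transition state than at the reactant end of the path. In every 100 steps computed alike whose labelled atoms bear over 0.10 e less charge, signs aside, at the transition state, acetonitrile in the conductor-like model lowers the barrier in 31, raises it in 33 and leaves it about the same in 36: this step belongs to the 33 with the higher barrier; in SMD acetonitrile raises this step's barrier. A basis as small as def2-SVP describes oxidised sulfur poorly. On the same geometries the more reliable ωB97M-V/def2-TZVP gives this step a gas-phase barrier of 25.9 kcal/mol.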